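Look at what sits on the reacting atoms in `O=[C:5]=[CH:2]/[CH:6]=[CH:8]\[CH:9]=[CH:4]/Cl>>O=[C:5]1[CH:2]=[CH:6][CH:8]=[CH:9][C@H:4]1Cl`. C4, at one end of the open chain, carries a chlorine atom and a hydrogen. C5, at the other end, carries an oxygen through a double bond and is doubly bonded to C2 as well, which makes it the ketene carbon. C2, C6, C8 and C9 each carry one hydrogen. The oxygen and the chlorine are therefore the only atoms in the molecule beyond carbon and hydrogen, and each of them stands on one of the two chain ends.

As drawn, from left to right, this step is a six-electron ring closure of a dienylketene to a cyclohexa-2,4-dienone.

So what do you have to do to get from the left side to the right? Walk along the chain: C5, C2, C6, C8, C9, C4. That is six carbons in a row, and as drawn, C2 and C9 stand on the same side of the C6-C8 double bond. Which atoms have to meet? The two ends, C5 and C4. C5-C4 forms, and it is the one new bond of the step. The ring in the product has six atoms, all of them carbon.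

What becomes of the other bonds along the chain? Each of them changes its order. C2-C6 rises to a double bond, and C8-C9 rises to a double bond. C5-C2 drops to a single bond, C6-C8 drops to a single bond, and C9-C4 drops to a single bond. Does anything break? Nothing does: one bond forms and five change their order.

Now count neighbours at the two reacting atoms. C5 starts with two, the oxygen and C2, and ends with three, the oxygen, C2 and C4. It keeps its double bond to the oxygen, and it now stands as a ketone carbon between C2 and C4. C4 starts with three, the chlorine, the hydrogen and C9, and ends with four, the chlorine, the hydrogen, C9 and C5. The chlorine therefore stands, in the product, on the ring carbon right next to the ketone carbon, and the product is drawn with a defined configuration at C4.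

Energies are electronic, at B3LYP-D3(BJ)/def2-SVP in the gas phase, counted from the minimum at the reactant end of the path; how far a bond has come means the share made of its change in Wiberg bond order between the path's two ends. 15.6 kcal/mol is the barrier, -23.2 kcal/mol the reaction energy. The saddle point has C5-C4 at 2.21 Å (bond order 0.32). There the forming bond has come 32% of its way; in its class, 94 steps computed alike, the median is 28% and eight of ten lie between 25% and 29%: this step lies over the upper end of that span. Halved at the median of their reaction energies, -28.2 kcal/mol, these steps show a median of 27% at the saddle points of the more downhill half and of 28% in the other half: in this class the two halves do not part clearly; this step is of the less downhill half. Three classes computed alike, in the order of their median reaction energies, each with that median and with the median of how far the bonds have come at its saddle points: 1,461 steps of the kind a 1,3-dipolar cycloaddition of a nitrile oxide to an alkene: -34.6 kcal/mol, 26%; this step's own class, 94 steps: -28.2 kcal/mol, 28%; 632 steps of the kind an electrocyclic ring opening of a cyclobutenone to a vinylketene: -1.5 kcal/mol, 59%. At the more reliable ωB97M-V/def2-TZVP the median reaction energy for the 1,3-dipolar cycloaddition of a nitrile oxide to an alkene would be about -45 kcal/mol in place of -34.6 kcal/mol.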